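Both paths begin from the same two molecules, `[CH2:8]=[N+:1]=[N-:2]` and `COC(=O)C[C:5]#[CH:3]`, and each ends in a ring of five atoms. In `[CH2:8]=[N+:1]=[N-:2]` the methylene carbon C8 is joined to the central nitrogen N1, which carries the formal positive charge, and N1 is joined to the terminal nitrogen N2, which carries the formal negative charge. In `[CH:3]#[C:5]CC(=O)OC` a triple bond links C3, which bears a hydrogen, to C5, which bears the side chain: a methylene group leading to the ester group. The ester group stands on that side chain in both products, away from the atoms of the ring.

Whichever way the two molecules meet, the same atoms make up the ring: C8, N1 and N2 from one molecule, C3 and C5 from the other. Two new bonds form in each case, and C8-N1 drops to a single bond. C3 and C5 stay joined, by a double bond in the drawn ring, and N1 and N2 stay joined by a double bond as drawn. The list of ring atoms is common ground; the pairing of the ends is where the paths part.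

The substituted carbon at nitrogen path is drawn as `[CH2:8]=[N+:1]=[N-:2].COC(=O)C[C:5]#[CH:3]>>COC(=O)C[C:5]1=[CH:3][CH2:8][N:1]=[N:2]1`. Here C8-C3 forms and N2-C5 forms, and the ring of `COC(=O)C[C:5]1=[CH:3][CH2:8][N:1]=[N:2]1` runs C5, C3, C8, N1, N2. The carbon with the side chain is bonded to a nitrogen in this product. The substituted carbon at carbon path is drawn as `[CH2:8]=[N+:1]=[N-:2].COC(=O)C[C:5]#[CH:3]>>COC(=O)C[C:5]1=[CH:3][N:2]=[N:1][CH2:8]1`. Here C8-C5 forms and N2-C3 forms, and the ring of `COC(=O)C[C:5]1=[CH:3][N:2]=[N:1][CH2:8]1` runs C5, C3, N2, N1, C8. The carbon with the side chain is bonded to the former methylene carbon in this product, and the carbon with the hydrogen is bonded to a nitrogen.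

Here by bond order is meant the Wiberg bond order in the IAO basis, at B3LYP-D3(BJ)/def2-SVP. Three questions stay open. How far have the new bonds come at each transition state? What barrier does each path have? And how do the two ring products compare in reaction energy?

Take the substituted carbon at nitrogen path. At its transition state the reacting atoms form a ring of five atoms. In the optimised structure, C8-C3 stands at 30% of its change in bond order at the transition state of the substituted carbon at nitrogen path, and N2-C5 stands at 21% of its change in bond order. On the substituted carbon at carbon path the reacting atoms again form a ring of five atoms, with a different pair of bonds in the making. The computed structure has C8-C5 stands at 30% of its change in bond order at the transition state of the substituted carbon at carbon path, and N2-C3 stands at 23% of its change in bond order.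

The heights come next. The setting, unless another is named: electronic energy, ωB97M-V/def2-TZVP//B3LYP-D3(BJ)/def2-SVP, the gas phase, with a barrier measured from the separated molecules. For the two transition states, the barrier in electronic energy above the separated molecules at ωB97M-V/def2-TZVP//B3LYP-D3(BJ)/def2-SVP in the gas phase on the substituted carbon at carbon path, 16.2 kcal/mol, and that on the substituted carbon at nitrogen path, 16.1 kcal/mol, are about the same. Stated as a gap, the barrier in electronic energy above the separated molecules at ωB97M-V/def2-TZVP//B3LYP-D3(BJ)/def2-SVP in the gas phase of the substituted carbon at nitrogen path and that of the substituted carbon at carbon path lie 0.1 kcal/mol apart, which counts as about the same. Between the two routes, the substituted carbon at nitrogen path and the substituted carbon at carbon path lie too close to name a winner.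

What of the two transition states side by side? The two paths are about the same in the mean share of their change in bond order that the two forming bonds have made and the synchronicity, all at the transition state. As to their place on the path, the transition state is early in both paths.

The two ring products remain to be compared. For these isomeric rings, the reaction energy in electronic energy between the separate, relaxed molecules of the two sides at ωB97M-V/def2-TZVP//B3LYP-D3(BJ)/def2-SVP in the gas phase on the substituted carbon at nitrogen path, -59.7 kcal/mol, is lower than that on the substituted carbon at carbon path, -58.3 kcal/mol.

A second pair of barriers remains to be placed, and the reader can lay it beside the pair already given: the barrier in electronic energy above the separated molecules at B3LYP-D3(BJ)/def2-SVP in the gas phase on the substituted carbon at carbon path, 12.1 kcal/mol, and that on the substituted carbon at nitrogen path, 13.0 kcal/mol, are about the same.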